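The forecaster could see the structures and the bonds that change, and it could see no number of the calculation. The reaction as drawn is `c12c(ccn(c2=O)CCC)cc(-c2ccc(nc2)N(C)C)c[c:7]1[Cl:9].c1[n-:3]ccc1>>CN(C)c1ccc(-c2cc3c([c:7](-[n:3]4cccc4)c2)c(n(CCC)cc3)=O)cn1.[Cl-:9]`. In the substrate, C7 bears Cl9 and stands next to the ring-fusion carbon that carries the carbonyl group. The same molecule has a propyl group on its ring nitrogen and a pyridine ring with a dimethylamino group. The pyrrolide is a five-membered ring with its formal negative charge on N3. C7-N3 forms and C7-Cl9 breaks. In the product, the pyrrole ring is attached to C7 through N3, and Cl9 stands apart as chloride.

What happens here is an attack of an anionic nucleophile on an aromatic carbon that carries a halogen.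

The forecaster judged that the ring would be only moderately activated. It expected the lactam carbonyl to take up negative charge through the ring. It reasoned that the lactam nitrogen would weaken the acceptor power of that carbonyl. It expected little help from the pyridyl substituent. The forecaster thought that the pyrrolide would be a poor nucleophile because its charge would be delocalised over its ring. It expected that this anion would have to give up much of that stabilisation at the saddle point. The forecaster argued that the two partners should be fairly well bound before reaction and that this binding should be partly lost. Both factors should raise the barrier. For the geometry, the forecaster expected a clear but incomplete cleavage of C7-Cl9 in the transition state. It reasoned that the weak nucleophile would need strong bonding before chloride left, so C7-N3 should be fairly advanced.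

Energies and coordinates were obtained with OrbMol v2, a neural network potential. For the energies below, the zero is the complex of both partners, with gas-phase electronic energy, where nothing else is named. The height of the saddle point comes out as a barrier of 19.6 kcal/mol: the blind guess of 22.0 kcal/mol for the barrier came out 2.4 kcal/mol too high. The step as a whole carries a reaction energy that comes to -31.7 kcal/mol between the path's two minima, with the products together as one complex. The path started from one initial conformer.

The next question concerns the electrons and the two changing bonds. Charges and Wiberg bond orders come from GFN2-xTB. The pyrrolide has given up charge at the saddle point, and the substrate has taken up charge at the saddle point. The two bonds are described by a C7-N3 bond order of 0.38 at the saddle point and a C7-Cl9 bond order of 0.94.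

Now the geometries. For the breaking bond, the optimised structures have C7-Cl9 of length 1.73 Å in the path's first minimum and C7-Cl9 measuring 1.77 Å in the transition state. The guess of 2.10 Å for C7-Cl9 came out 0.33 Å too long. For the forming bond, the optimised structures have C7-N3 of length 1.42 Å at the end of the path and C7-N3 measuring 2.02 Å in the transition state. The forecast of 1.82 Å for C7-N3 proved 0.20 Å too short. The potential mimics ωB97M-V/def2-TZVPD. The energy of the saddle point was lowered by three tenths of a kcal/mol, to agree with DFT on like steps.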